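`FC(F)[CH2:4][OH:1].C/[N:6]=[CH:9]/c1cccc(C#N)c1>>FC(F)[CH:4]=[O:1].C[NH:6][CH2:9]c1cccc(C#N)c1`

`FC(F)[CH2:4][OH:1].C/[N:6]=[CH:9]/C1CCC1>>FC(F)[CH:4]=[O:1].C[NH:6][CH2:9]C1CCC1`

Each of the two reactions drawn here, read from left to right, is an uncatalysed transfer of two hydrogens from an alcohol to an imine.

The two members differ in one group, the group on C9: a 3-cyanophenyl group in the 3-cyanophenyl member, a cyclobutyl group in the cyclobutyl member. The 3-cyanophenyl group is a benzene ring of six carbons that carries a cyano group. The cyclobutyl group is a saturated ring of four carbons. In each member one ring carbon is bonded directly to C9, an atom that gains a bond in the reaction. The cyano group stands off the reacting atoms, on the ring carbon meta to that point of attachment.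

The rest of the drawing is common to both members. The alcohol is difluoroethanol: O1 carries H1, and C4 carries O1, H4, a second hydrogen and a difluoromethyl group. The imine has its double bond between C9 and N6, with a methyl group on N6 and one hydrogen on C9. Two bonds form, H4-C9 and H1-N6, and two break, H4-C4 and O1-H1. C4-O1 rises to a double bond, and C9-N6 drops to a single bond. The products are difluoroacetaldehyde and a secondary amine. In the amine, N6 carries the former H1, the methyl group and C9, and C9 is a methylene carbon bearing the varied group.

A gap is called only where it is larger than 1.0 kcal/mol; the barriers are given in electronic energy, all of them at B3LYP-D3(BJ)/def2-SVP; both members' barriers are counted from the separated molecules; both media use one set of geometries, optimised in the gas phase.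

For the 3-cyanophenyl member the barrier in the gas phase is 19.2 kcal/mol, for the cyclobutyl member it is 16.2 kcal/mol, a gap of 3.0 kcal/mol with the cyclobutyl member as the lower.

In a conductor-like polarizable continuum model of acetonitrile one finds a barrier of 19.7 kcal/mol for the 3-cyanophenyl member and of 16.5 kcal/mol for the cyclobutyl member; the gap is 3.2 kcal/mol, and the lower barrier is the cyclobutyl member's.

Going from the gas phase to the conductor-like model of acetonitrile, the barrier of the 3-cyanophenyl member moves by +0.5 kcal/mol, that of the cyclobutyl member by +0.3 kcal/mol; the gap, the cyclobutyl member's barrier less the 3-cyanophenyl member's, goes from -3.0 kcal/mol to -3.2 kcal/mol: a move of 0.2 kcal/mol.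

Over 192 counted pairs, made of 189 reactions of this class, a barrier's move has a median size of 1.3 kcal/mol, a gap's move one of 0.3 kcal/mol, and eight of ten gaps move by no more than 0.7 kcal/mol; of the 103 pairs with a called gap in the gas phase the order is the same in the conductor-like model of acetonitrile for 79, the other way round for none and too close to call for 24; this pair is among those counted.

As for a further pair of this class, the gap in the conductor-like model of acetonitrile is estimated as the gap in the gas phase, plus or minus 0.7 kcal/mol in eight cases of ten; against a gap's 0.3 kcal/mol, a barrier's own median move is 1.3 kcal/mol: twice as much or more; none of these numbers says how accurate the continuum model is.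

This pair's own move of the gap, 0.2 kcal/mol, lies within the 0.7 kcal/mol that covers eight cases of ten; the cyclobutyl member has the lower barrier in the gas phase and in the conductor-like model of acetonitrile alike: the order holds.

How often such an estimate holds was counted on some computed cases of the class; for further cases it may hold less often.

B3LYP-D3(BJ)/def2-SVP puts the gas-phase barriers too low: on the same geometries ωB97M-V/def2-TZVP gives 30.4 kcal/mol for the 3-cyanophenyl member and 26.9 kcal/mol for the cyclobutyl member.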